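How far along its path does the saddle point of this step lie, and does the step stand with the others of its class?

Let us begin at the reactant end of the path, before any bond has started to change, with the whole step written out: `C/[N:7]=[N+:1](\C)[N-:5]C.FC(F)[C:9]#[CH:8]>>C[N:7]1[N:1](C)[N:5](C)[C:9](C(F)F)=[CH:8]1`. The step drawn here, read from left to right, is a 1,3-dipolar cycloaddition of an azimine to an alkyne.

Look at the left side. The molecule `C/[N:7]=[N+:1](\C)[N-:5]C` is a chain of three nitrogen atoms, N7, N1 and N5, and each of the three carries one methyl group. N7 is drawn with a double bond to N1 and has no formal charge. N1 carries the formal positive charge and is joined by a single bond to N5, which carries the formal negative charge. The two formal charges cancel, so the molecule as a whole is neutral.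

The other molecule, `[CH:8]#[C:9]C(F)F`, has a triple bond between C8 and C9. C8 is the end of the alkyne and carries one hydrogen. C9 carries the difluoromethyl group, a carbon with two fluorine atoms and one hydrogen. The fluorine atoms therefore stand on the carbon next to C9, and neither of them sits on a reacting atom.

Now read across the arrow to `C[N:7]1[CH:8]=[C:9](C(F)F)[N:5](C)[N:1]1C`. Two new bonds form: N7-C8 and N5-C9. N7 is now joined to the carbon that bears the hydrogen, and N5 to the carbon that bears the difluoromethyl group. No bond breaks. The two ends of the nitrogen chain are tied to the two alkyne carbons, so a ring of five atoms closes, running N7, N1, N5, C9, C8. N7-N1 drops to a single bond. C8-C9 is drawn triple on the left and double on the right, and it is the one double bond of the ring. N1-N5 is drawn single on both sides, and the product is drawn with no formal charges. The three methyl groups stay on their nitrogen atoms, the hydrogen stays on C8, and the difluoromethyl group stays on C9.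

Between the two ends of the path lies the saddle point, where the reacting atoms form a ring of five atoms. The two bonds to follow there are N7-C8 and N5-C9.

Counted from the complex of the two partners, the energies are electronic, at B3LYP-D3(BJ)/def2-SVP in the gas phase; how far a bond has come is measured by the share made of its change in Wiberg bond order from end to end of the path. The step has a barrier of 9.8 kcal/mol and a reaction energy of -52.8 kcal/mol. The saddle point has N7-C8 at 2.04 Å (bond order 0.38) and N5-C9 at 2.30 Å (bond order 0.26). The 158 steps of its class, computed alike, have a median of 30% for how far the two forming bonds have come at the saddle point, and eight of ten lie between 28% and 32%; here it is 29% on the mean: this step lies at the lower edge of that span, within a point of its end. Cut in two at their median reaction energy, -51.5 kcal/mol, these steps stand so: the more downhill half has its saddle points at a median of 29%, the other half at 30%: within a point of each other: in this class the two halves do not part; this step is of the more downhill half. Three classes, computed alike and ordered by their median reaction energies, each with that median and, behind it, the median of how far the bonds have come at its saddle points: this step's class, 158 steps: -51.5 kcal/mol, 30%; a four-electron ring opening of a 2H-oxete, 209 steps: -27.6 kcal/mol, 48%; a [1,7]-sigmatropic hydrogen shift, 67 steps: -3.7 kcal/mol, 49%. A next step of this step's class has 2 points to allow for around the class's median: eight of ten or more of its steps keep within that.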